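`CC(C)[S:9][O:4][CH2:2][C:5]#[C:1]c1ccccc1`

An isopropyl group sits on the sulfur S9 and a phenyl ring on the alkyne carbon C1 in the reaction `CC(C)[S:9][O:4][CH2:2][C:5]#[C:1]c1ccccc1>>CC(C)[S@@:9](=[O:4])[C:1](c1ccccc1)=[C:5]=[CH2:2]`. As drawn, from left to right, this step is a [2,3]-sigmatropic rearrangement of a propargylic sulfenate to an allenyl sulfoxide. The reactant `CC(C)[S:9][O:4][CH2:2][C:5]#[C:1]c1ccccc1` holds the reacting atoms in an open chain: S9 is singly bonded to O4, O4 to the methylene carbon C2, and C2 to C5, while C5 is joined to C1 by a triple bond. The new bond C1-S9 forms between the two ends of this chain, and C2-O4 breaks. As drawn, O4-S9 rises to a double bond, C5-C2 rises to a double bond, and C1-C5 drops from a triple to a double bond. At the saddle point, S9, O4, C2, C5 and C1 form a ring of five atoms. The product `[CH2:2]=[C:5]=[C:1](c1ccccc1)[S@:9](=[O:4])C(C)C` is an allene ending in a methylene carbon, C2; its C1 now bears the sulfoxide sulfur S9, which is a stereocentre as drawn. Electronic energies in the gas phase, barriers from the reactant at its lowest located minimum; both levels on geometries from B3LYP-D3(BJ)/def2-SVP. At B3LYP-D3(BJ)/def2-SVP this step's barrier is 21.7 kcal/mol, at B3LYP-D3(BJ)/def2-TZVP 17.2 kcal/mol: a move by -4.5 kcal/mol. In its class 138 steps are computed alike, median move -5.2 kcal/mol; the middle eight tenths reach from -6.1 kcal/mol to -4.3 kcal/mol: this step lies inside that span. The class's median added to the barrier at B3LYP-D3(BJ)/def2-SVP estimates the barrier at B3LYP-D3(BJ)/def2-TZVP for a next step computed alike, 0.9 kcal/mol being the allowance: it held in eight of ten or more of these steps. With no median added, this step's two barriers, 21.7 kcal/mol and 17.2 kcal/mol, are 4.5 kcal/mol apart; the sum comes to 16.5 kcal/mol with the median, 0.7 kcal/mol away: within the allowance. This step does not belong to the 138 steps counted.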